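The 3-furyl member is drawn as `c1cc([C+]([CH:5]=[CH2:3])[CH:6]=[CH2:9])co1>>c1cc(C2=[CH:6][CH2:9][CH2:3][CH+:5]2)co1`, and the methoxymethyl member as `COC[C+]([CH:5]=[CH2:3])[CH:6]=[CH2:9]>>COCC1=[CH:6][CH2:9][CH2:3][CH+:5]1`. Taken from left to right as drawn, each of the two reactions is a 4 pi electrocyclic ring closure of a pentadienyl cation.

One group separates the two structures: the 3-furyl member has a furan ring joined through one of its ring carbons, and the methoxymethyl member has a methylene carbon that bears a methoxy group. On the left-hand side of each member stands an open chain of five carbons with the formal positive charge on its unlabelled central carbon. That carbon is bonded to C5 and C6, C5 is doubly bonded to the methylene end C3, and C6 is doubly bonded to the methylene end C9. On the right-hand side stands a ring of five carbons: C3, C5, C6, C9 and the central carbon. In both members C3-C9 is the new bond, and it closes this ring. C3-C5 drops to a single bond, and C6-C9 drops to a single bond. The central carbon has a new double bond to C6, and the formal positive charge stands on C5. The changed group sits on the central carbon on both sides, an atom whose bonds change, next to C5 and C6 and two bonds away from C3 and C9.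

Which member has the lower, that is the more negative, reaction energy is said only for differences above 1.0 kcal/mol; right-hand side less left-hand side, taken between the reactant and the product, each at its lowest located minimum: that is either member's reaction energy; neither kind of energy has structures of its own: structures and harmonic frequencies are those of B3LYP-D3(BJ)/def2-SVP; only the kind of energy changes; level and medium stay B3LYP-D3(BJ)/def2-SVP and the gas phase; zero-point correction means adding, for each molecule, the energy that its harmonic vibrations keep at absolute zero.

The reaction energies in electronic energy are -7.4 kcal/mol (the 3-furyl member) and -19.1 kcal/mol (the methoxymethyl member): a difference of 11.7 kcal/mol, and the methoxymethyl member lies lower.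

In the zero-point-corrected energy, -7.1 kcal/mol is computed as the reaction energy of the 3-furyl member, -18.0 kcal/mol as that of the methoxymethyl member, so that the methoxymethyl member lies 10.9 kcal/mol lower.

Run the methoxymethyl member's reaction forwards and the 3-furyl member's backwards, on paper: the energy of that exchange is the methoxymethyl member's reaction energy less the 3-furyl member's.

The 3-furyl member's reaction energy shifts by +0.3 kcal/mol between electronic energy and the zero-point-corrected energy; the methoxymethyl member's shifts by +1.1 kcal/mol; that takes the difference from -11.7 kcal/mol to -10.9 kcal/mol: a change of 0.8 kcal/mol.

Within the class (46 counted pairs from 33 reactions), a reaction energy shifts by 0.6 kcal/mol in the median, a difference by 0.3 kcal/mol (sizes only); eight in ten differences change by 0.4 kcal/mol at most; of 44 pairs with a lower member in electronic energy, that member is still the lower in the zero-point-corrected energy in 44, the other one in none, and the call is too close in none; the pairs counted for the class include this pair.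

For a pair of the class that was not counted, take the difference in the zero-point-corrected energy to be its value in electronic energy: within 0.4 kcal/mol of that value eight times out of ten; the lower member stays the lower in 44 of 44 pairs that can be ranked; for a single reaction energy the median shift is 0.6 kcal/mol: at least twice a difference's 0.3 kcal/mol; the accuracy of the harmonic treatment is not what these counts test.

This pair's own difference changes by 0.8 kcal/mol between the two settings, outside the rule's 0.4 kcal/mol; in electronic energy as in the zero-point-corrected energy, the lower reaction energy belongs to the methoxymethyl member.

How often such an estimate holds was counted on some computed cases of the class; for further cases it may hold less often.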